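The diene `[CH2:2]=[CH:6]/[CH:8]=[CH:4]\Cl` carries a chlorine atom on C4, one end of its four-carbon chain; the other end, C2, is a plain methylene group. Between them stand C8 and C6. The second molecule, `[CH2:9]=[CH:5]C(=O)C(F)(F)F`, has its carbon-carbon double bond between C5 and C9. C5 is joined to a carbonyl group that bears a trifluoromethyl group, and C9 is a methylene end.

Which bonds must change to reach `O=C([C@H:5]1[CH2:2][CH:6]=[CH:8][C@H:4](Cl)[CH2:9]1)C(F)(F)F`? Two bonds form, C2-C5 and C4-C9. In the drawn structures C6-C8 rises to a double bond. C2-C6 drops to a single bond, C8-C4 drops to a single bond, and C5-C9 drops to a single bond. The product is a cyclohexene in which the chlorine-bearing carbon and the carbon with the acyl group are separated by one methylene group.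

What does the saddle point look like? In the optimised structure the reacting atoms form a ring of six atoms, the diene is s-cis, and the approach is endo. The saddle point and the minima on both sides were optimised at B3LYP-D3(BJ)/def2-SVP in the gas phase; every other level is a single point on those geometries.

How is the barrier counted? Throughout, barriers are counted from the separated molecules; unless something else is named they are given in electronic energy, in the gas phase, at B3LYP-D3(BJ)/def2-SVP.

What does leaving the geometry's own level do to the barrier? Start with the closest name: set against B3LYP-D3(BJ)/def2-SVP, B3LYP/6-31G(d)//B3LYP-D3(BJ)/def2-SVP raises the barrier, counted from the separated molecules, by 11.1 kcal/mol, both in electronic energy in the gas phase.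

Next come the two levels that share another name. With the first basis set, set against B3LYP-D3(BJ)/def2-SVP, M06-2X/6-311+G(d,p)//B3LYP-D3(BJ)/def2-SVP raises the barrier, counted from the separated molecules, by 4.4 kcal/mol, both in electronic energy in the gas phase. With the second, set against B3LYP-D3(BJ)/def2-SVP, M06-2X/def2-TZVP//B3LYP-D3(BJ)/def2-SVP raises the barrier, counted from the separated molecules, by 7.0 kcal/mol, both in electronic energy in the gas phase.

Two levels remain, on that same second basis set. For one of them, set against B3LYP-D3(BJ)/def2-SVP, PBE0-D3(BJ)/def2-TZVP//B3LYP-D3(BJ)/def2-SVP raises the barrier, counted from the separated molecules, by 2.4 kcal/mol, both in electronic energy in the gas phase. For the other, set against B3LYP-D3(BJ)/def2-SVP, ωB97M-V/def2-TZVP//B3LYP-D3(BJ)/def2-SVP raises the barrier, counted from the separated molecules, by 8.0 kcal/mol, both in electronic energy in the gas phase.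

How high, then, does the saddle point stand at each level? In the calculation, on the geometries optimised at B3LYP-D3(BJ)/def2-SVP, the saddle point's and those of the minima on both sides, the barrier in electronic energy above the separated molecules in the gas phase comes to 10.5 kcal/mol at B3LYP-D3(BJ)/def2-SVP, 21.6 kcal/mol at B3LYP/6-31G(d), 14.9 kcal/mol at M06-2X/6-311+G(d,p), 17.5 kcal/mol at M06-2X/def2-TZVP, 12.9 kcal/mol at PBE0-D3(BJ)/def2-TZVP and 18.5 kcal/mol at ωB97M-V/def2-TZVP.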